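The question is how high the barrier of the step `C=C(O)[N+:7](C)([O-:1])[CH3:2]>>C=C(O)[N:7](C)[O:1][CH3:2]` stands, and what margin a further step of its class needs. Answer: C2-O1 forms and C2-N7 breaks. The steps of one class all share one pattern of changing bonds between the same elements; in this step a carbon-oxygen bond forms and a carbon-nitrogen bond breaks; the members are steps that start from one molecule, taken from a public data set and computed anew. The sorting looks at the changing bonds and at which of them share an atom, at nothing beyond in the molecule; the members hold up to 10 non-hydrogen atoms. The reactant is an amine oxide. Its nitrogen N7 carries a formal positive charge and four single bonds: to the methyl carbon C2, to a second methyl group, to O1 and to an alkene carbon. O1 carries a formal negative charge and has N7 as its one bonded neighbour. The alkene carbon on N7 also bears a hydroxyl group, and its double bond runs to a terminal methylene carbon. C2 bears three hydrogens, and its one bond to a heavy atom in the reactant is the bond to N7. N7 and O1 are directly bonded to each other, so C2 exchanges its partner for that partner's neighbour. In the product `C=C(O)[N:7](C)[O:1][CH3:2]` the new bond makes a methoxy group on nitrogen: O1 now bears C2 and N7, N7 bears three bonds, and both atoms are neutral. In this class one molecule passes through the saddle point; level, geometries and harmonic frequencies: B3LYP-D3(BJ)/def2-SVP; an ideal gas, 298.15 K, 1 atm; barriers count from the minimum at the reactant end of the path. From electronic to Gibbs free energy a barrier adds three changes: zero-point energy, thermal enthalpy, and entropy times minus the temperature. This step has an electronic barrier of 55.8 kcal/mol; in free energy it stands at 53.2 kcal/mol: a correction of -2.6 kcal/mol. One molecule keeps its translation and nearly all its rotation: the entropy term alone comes to -0.7 kcal/mol. Four in five of 137 counted steps of the class show a correction from -3.4 kcal/mol to -0.6 kcal/mol, median -2.3 kcal/mol; this step's correction lies inside that range. With 2.3 kcal/mol taken off, the electronic barrier met the barrier in free energy within 1.7 kcal/mol in at least four of five counted steps; the same serves for a further step of the class. Here: 53.5 kcal/mol with the median correction, 53.2 kcal/mol by the calculation: 0.3 kcal/mol apart, inside the margin.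

How often such an estimate holds was counted on some computed cases of the class; for further cases it may hold less often.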